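Look at `O=[CH:6][C@:1]1(CO)[CH2:5][NH:7]1` before you think about any energy. What sits where? C1 is a ring carbon of a three-membered ring, and its ring partners are the methylene carbon C5 and the nitrogen N7, which carries one hydrogen. Outside the ring, C1 bears two groups: a hydroxymethyl group and the aldehyde carbon C6, whose hydrogen is H6.

Now read the whole step, `O=[CH:6][C@@:1]1(CO)[NH:7][CH2:5]1>>[NH:7]=[CH2:5].O=[C:6]=[CH:1]CO`. What has to happen to the ring? C1-C5 breaks and C1-N7 breaks, so C5 and N7 leave as one fragment, and C5-N7 rises to a double bond. That fragment is `C=N`. And the aldehyde? C6-H6 breaks and C1-H6 forms, so the hydrogen moves from C6 to the neighbouring carbon. C1-C6 rises to a double bond, and you have `O=[C:6]=[CH:1]CO`. The hydroxymethyl group stays on C1 and takes no part in the list of changing bonds.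

Two questions are open. How high is the saddle point of such a step above its starting minimum? And how far does that number depend on the level you name with it? The saddle point and the minima on both sides of it were optimised at B3LYP-D3(BJ)/def2-SVP; every other level is a single point on those geometries. One convention, please, before any energy: unless something else is named, an energy here is an electronic energy at B3LYP-D3(BJ)/def2-SVP in the gas phase, and a barrier is counted from the minimum at the reactant end of the path.

Take the barriers in turn: on the geometries optimised at B3LYP-D3(BJ)/def2-SVP, the saddle point's and those of the minima on both sides, the barrier in electronic energy above the minimum at the reactant end of the path in the gas phase comes to 75.0 kcal/mol at B3LYP-D3(BJ)/def2-SVP, 75.5 kcal/mol at B3LYP/def2-SVP, 82.8 kcal/mol at M06-2X/def2-TZVP and 78.8 kcal/mol at ωB97M-V/def2-TZVP.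

Next, the energy between the two ends of the path. The geometry's own level yields a 7.7 kcal/mol reaction energy in electronic energy between the minima at the two ends of the path at B3LYP-D3(BJ)/def2-SVP in the gas phase. Leave the dispersion term away and you get a 6.4 kcal/mol reaction energy in electronic energy between the minima at the two ends of the path at B3LYP/def2-SVP//B3LYP-D3(BJ)/def2-SVP in the gas phase. Then comes an 11.5 kcal/mol reaction energy in electronic energy between the minima at the two ends of the path at M06-2X/def2-TZVP//B3LYP-D3(BJ)/def2-SVP in the gas phase. Finally there is a 9.5 kcal/mol reaction energy in electronic energy between the minima at the two ends of the path at ωB97M-V/def2-TZVP//B3LYP-D3(BJ)/def2-SVP in the gas phase.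

Now the shifts of the barrier, in the same order. What does the dispersion term do? At B3LYP-D3(BJ)/def2-SVP, in electronic energy, the D3(BJ) dispersion term moves the barrier, counted from the minimum at the reactant end of the path, by 0.5 kcal/mol, which counts as about the same. For the next level, in electronic energy in the gas phase, the change from B3LYP-D3(BJ)/def2-SVP to M06-2X/def2-TZVP//B3LYP-D3(BJ)/def2-SVP raises the barrier, counted from the minimum at the reactant end of the path, by 7.7 kcal/mol. And to close the series, in electronic energy in the gas phase, the change from B3LYP-D3(BJ)/def2-SVP to ωB97M-V/def2-TZVP//B3LYP-D3(BJ)/def2-SVP raises the barrier, counted from the minimum at the reactant end of the path, by 3.8 kcal/mol.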